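`Br[C:2](=[CH2:7])[CH:5]=[O:6].C1C[CH:3]=[CH:8]O1>>Br[C:2]1=[CH:5][O:6][C@H:8]2OCC[C@H:3]2[CH2:7]1`

`Cl[C:2](=[CH2:7])[CH:5]=[O:6].C1C[CH:3]=[CH:8]O1>>Cl[C:2]1=[CH:5][O:6][C@@H:8]2OCC[C@@H:3]2[CH2:7]1`

As drawn, from left to right, either reaction is a hetero-Diels-Alder reaction of a heterodiene with an alkene.

One atom separates the two structures: the bromine on C2 of the bromo member is a chlorine on C2 of the chloro member. The heterodiene in each is an unsaturated aldehyde. C7 is a terminal methylene carbon doubly bonded to C2, C2 carries the halogen and is singly bonded to C5, and C5 is the aldehyde carbon, doubly bonded to O6. The alkene is identical in both members: a five-membered ring holding one oxygen and a C3-C8 double bond, with C8 bonded to the ring oxygen. In either reaction two bonds form, C7-C3 and O6-C8. C7-C2, C5-O6 and C3-C8 each drop to a single bond, and C2-C5 rises to a double bond. The halogen's carbon takes on no new partner itself. C2 stands directly next to C7, one end of the new C7-C3 bond, and next to C5, which is bonded to O6. Each product is a six-membered ring containing O6, fused to the five-membered ring along C3-C8, with the halogen on C2, a carbon of the C2-C5 double bond.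

Two barriers that lie 1.0 kcal/mol or less apart count as too close to call; each structure is the one optimised in the gas phase, with the solvent model added by a single-point calculation; the kind of energy and the level stay the same throughout: electronic energy, at B3LYP-D3(BJ)/def2-SVP; a barrier means, for both members, the height above the separated molecules.

The barriers in the gas phase are 6.2 kcal/mol for the bromo member and 6.5 kcal/mol for the chloro member; with 0.3 kcal/mol between the two, the barriers are too close to call.

For the bromo member the barrier in a conductor-like polarizable continuum model of acetonitrile is 6.6 kcal/mol, for the chloro member it is 5.0 kcal/mol; the chloro member's is the lower by 1.6 kcal/mol.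

The barriers move by +0.4 kcal/mol for the bromo member and by -1.5 kcal/mol for the chloro member between the gas phase and the conductor-like model of acetonitrile; with its sign, as the chloro member's barrier less the bromo member's, the gap reads +0.3 kcal/mol and then -1.6 kcal/mol: a move of 1.9 kcal/mol.

Taking the counted pairs of the class together, 110 pairs of 138 reactions, the same change of medium moves a barrier by 1.0 kcal/mol in the median and a pair's gap by 0.5 kcal/mol, sizes without sign; eight of ten gaps move by 1.3 kcal/mol or less; taken over the 65 pairs whose gap is called in the gas phase: the same order in the conductor-like model of acetonitrile in 63, the other order in none, too close to call in 2; this pair is one of those counted.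

Should a further pair of this class come up, the estimate of the gap in the conductor-like model of acetonitrile is the gap in the gas phase, to within 1.3 kcal/mol in eight cases of ten; a single barrier is another matter: its median move, 1.0 kcal/mol, is at least twice the gap's, 0.5 kcal/mol; these numbers are on the change of medium alone, not on how true the continuum model is.

Worked on this pair: a move of 1.9 kcal/mol, beyond the allowance of 1.3 kcal/mol; and an order that cannot be called in the gas phase is called in the conductor-like model of acetonitrile: the lower barrier is the chloro member's.

How often such an estimate holds was counted on some computed cases of the class; for further cases it may hold less often.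

Outside that comparison, on the same geometries, the more reliable ωB97M-V/def2-TZVP gives gas-phase barriers of 14.2 kcal/mol for the bromo member and 14.6 kcal/mol for the chloro member.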